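Notes to self on one step, drawn as follows: `COc1ccccc1[C:7]1=[C:4](Cl)[CH2:5][C:1](=[O:8])[CH2:9]1>>COc1ccccc1[C:7]([C:4](Cl)=[CH2:5])=[CH2:9].[C-:1]#[O+:8]`.

The forecaster thought straight away of the carbonyl carbon C1 and its two saturated methylene neighbours. The step drawn here, read from left to right, is a cheletropic loss of carbon monoxide from a cyclic ketone to a diene. What do the structures show? The reactant is a cyclic ketone with a five-membered ring that holds one carbon-carbon double bond. Going round the ring: C1 bears the carbonyl oxygen O8, C5 and C9 are the methylene carbons on either side of it, C4 carries the chlorine and C7 carries the methoxyphenyl group. C4 and C7 are the two ends of the ring double bond. C5-C1 and C9-C1 break. C4-C7 drops to a single bond, while C5-C4 and C7-C9 each rise to a double bond and C1-O8 rises to a triple bond. On the right stand the open diene and carbon monoxide.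

The forecaster reasoned that the leaving carbon monoxide would have to pull electron density from two bonds that would gain little until the diene was complete. The forecaster judged that conjugation into the methoxyphenyl ring and the chlorine would help the product and would do little for the saddle point. The forecaster concluded from this what the barrier should be and wrote down a figure. The forecaster argued that the two breaking bonds should stretch unequally. The forecaster reasoned that C7 with its electron-rich aryl group would stabilise partial radical or cationic character better, but mistakenly applied this to the breaking of C9-C1, which leaves C7 as the middle carbon of an allyl unit and puts that character on the ends, C9 and C4. It expected C9-C1 to break further ahead and C5-C1 to lag next to the chlorine-bearing C4. The forecaster assigned each bond a length on that footing. The forecaster concluded that the transition state would be late, since both bonds would be long and the ring largely open while the diene and carbon monoxide were still forming.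

Now the calculation. Its saddle point carries a single imaginary frequency of 516i cm-1, and the path has a single stage.

Next, the height of the climb. The level is ωB97M-V/def2-TZVP//B3LYP-D3(BJ)/def2-SVP in the gas phase and the energies are given in enthalpy, unless something else is named; a barrier is counted from the minimum at the reactant end of the path. For the barrier itself, the barrier in enthalpy above the minimum at the reactant end of the path in the gas phase, always with the saddle point and the minima on both sides as optimised at B3LYP-D3(BJ)/def2-SVP, comes to 53.0 kcal/mol at B3LYP-D3(BJ)/def2-SVP, 53.0 kcal/mol at B3LYP/6-31G(d), 51.3 kcal/mol at B3LYP-D3(BJ)/6-31G(d), 49.6 kcal/mol at B3LYP-D3(BJ)/def2-TZVP and 54.9 kcal/mol at ωB97M-V/def2-TZVP. The blind forecast of 54.0 kcal/mol for the barrier in enthalpy above the minimum at the reactant end of the path at ωB97M-V/def2-TZVP//B3LYP-D3(BJ)/def2-SVP in the gas phase was 0.9 kcal/mol too low, which counts as a hit. The whole step comes with a reaction energy of 22.8 kcal/mol in enthalpy between the minima at the two ends of the path at ωB97M-V/def2-TZVP//B3LYP-D3(BJ)/def2-SVP in the gas phase.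

What about the two breaking bonds? The ring starts with a C5-C1 distance of 1.53 Å at the reactant end of the path and a C9-C1 distance of 1.53 Å. The saddle point has a C5-C1 distance of 2.14 Å at the transition state. The forecast of 2.02 Å for C5-C1 was 0.12 Å too short, which counts as a hit. The other breaking bond has a C9-C1 distance of 2.08 Å. On C9-C1, the forecast of 2.28 Å for C9-C1 was 0.20 Å too long. C9-C1 at the transition state, 2.08 Å, is shorter than C5-C1, 2.14 Å. The forecast that C9-C1 would break further ahead does not hold.

Bonding comes next, and here charges are IAO charges and bond orders are Wiberg bond orders in the IAO basis, at B3LYP-D3(BJ)/def2-SVP. The two breaking bonds appear as C5-C1 with a bond order of 0.40 at the transition state and C9-C1 with a bond order of 0.43. Along the carbon chain of the diene, the same structure has C5-C4 with a bond order of 1.41, C7-C9 with a bond order of 1.38 and C4-C7 with a bond order of 1.34. The departing carbonyl group has C1-O8 with a bond order of 2.24.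

And the charges, each atom at both points? The carbonyl carbon has a charge of 0.40 e on C1 at the reactant end of the path, set beside a charge of 0.21 e on C1 at the transition state. One methylene end has a charge of -0.31 e on C5 at the reactant end of the path, set beside a charge of -0.29 e on C5 at the transition state. The other methylene end has a charge of -0.30 e on C9 at the reactant end of the path, set beside a charge of -0.26 e on C9 at the transition state.

What does the motion over the barrier look like? Of the stretching of the two breaking bonds in the imaginary mode, C5-C1 makes up 45%. The step has a synchronicity of 0.97 at the transition state.

How far have the bonds come at the saddle point? C5-C1 stands at 59% of its change in bond order at the transition state, and C9-C1 stands at 56% of its change in bond order. At the transition state, C5-C1 and C9-C1 are about equally far along. On average the two breaking bonds stand at 57% of their change in bond order at the transition state. The blind forecast that the transition state would be late does not hold: the transition state is central.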